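The forecaster thought of the ring at once on seeing `O=C(C(F)(F)F)[c:5]1ccc[c:3]([O:2][CH2:4][CH:7]=[CH2:8])[cH:10]1>>O=C(C(F)(F)F)[C:5]1=CC=C[C:3](=[O:2])[C@H:10]1[CH2:8][CH:7]=[CH2:4]`. As drawn, from left to right, this step is a Claisen-type [3,3]-sigmatropic rearrangement of an allyl vinyl or allyl aryl ether, sulfide or amine.

What can the drawing alone settle? On the left, O2 links the ring carbon C3 to the allyl chain C4, C7, C8. C10 is the ring carbon next to C3, and its other ring neighbour C5 carries the trifluoroacetyl group. On the right, C3 is a ketone carbon, and C10 is a saturated ring carbon that carries the allyl chain through C8. C10-C8 forms and O2-C4 breaks. C3-O2 rises to a double bond, C4-C7 rises to a double bond, and C7-C8 drops to a single bond. The six atoms O2, C3, C10, C8, C7 and C4 form the ring of the transition state, and this ring is a boat: its atoms lie roughly as in the boat form of cyclohexane and not as in its chair form.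

What has to be known next is the height of the climb. The forecaster reasoned that dearomatizing the ring should make the step considerably demanding. The forecaster argued that the boat should add a further penalty, because eclipsing and poorer overlap between the bond termini would raise the barrier above that of a chair path. The forecaster inferred its barrier from these two penalties combined.

What should the reacting bonds look like at the saddle? The forecaster reasoned that the breaking O2-C4 should be stretched beyond a normal single bond without being gone. The forming C10-C8 was thought to be long. The forecaster expected the boat to hold that forming bond slightly tighter than a chair would, since the termini would be brought over each other. The forecaster judged bond breaking to be roughly as advanced as bond making. The forecaster concluded that the dearomatizing character of the step should pull the saddle toward the middle of the path, so the transition state should be central.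

Before any energy can be weighed, its terms have to be fixed: energies are given in electronic energy at ωB97M-V/def2-TZVP//B3LYP-D3(BJ)/def2-SVP in the gas phase and a barrier is counted from the reactant at its lowest located minimum, unless something else is named. How high is the climb, then? The calculation arrives at a barrier of 43.6 kcal/mol at ωB97M-V/def2-TZVP//B3LYP-D3(BJ)/def2-SVP in the gas phase, in electronic energy, above the reactant at its lowest located minimum. The blind forecast of 35.0 kcal/mol for the barrier in electronic energy above the reactant at its lowest located minimum at ωB97M-V/def2-TZVP//B3LYP-D3(BJ)/def2-SVP in the gas phase came out 8.6 kcal/mol too low.

And the other end of the path? The step comes with a 9.5 kcal/mol reaction energy at ωB97M-V/def2-TZVP//B3LYP-D3(BJ)/def2-SVP in the gas phase, in electronic energy, between the reactant and the product, each at its lowest located minimum.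

Now the geometry, beginning with the breaking bond. The optimised path starts from O2-C4 measuring 1.42 Å at the reactant end of the path and passes through O2-C4 measuring 2.18 Å at the transition state. The forecast of 1.92 Å for O2-C4 came out 0.26 Å too short.

The forming bond is the second question. Its end point is C10-C8 measuring 1.57 Å at the product end of the path, and the path passes through C10-C8 measuring 2.24 Å at the transition state. The forecast of 2.20 Å for C10-C8 came out 0.04 Å too short, which counts as a hit.

How far have the bonds come at that point, and what has moved on the atoms? The terms come here: charges are IAO charges and bond orders are Wiberg bond orders in the IAO basis, at B3LYP-D3(BJ)/def2-SVP. Three bonds of the six-membered array show a C3-O2 bond order of 1.47 at the transition state, a C4-C7 bond order of 1.53 and a C7-C8 bond order of 1.42. The carbocycle has a C10-C3 bond order of 1.18 and a C5-C10 bond order of 1.22.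

The atoms of the breaking bond come next. O2 pairs a charge of -0.33 e on O2 at the reactant end of the path with a charge of -0.45 e on O2 at the transition state. C4 pairs a charge of -0.04 e on C4 at the reactant end of the path with a charge of -0.15 e on C4 at the transition state.

How many stages does the path have? Along the path the bonds change in one stage, with a synchronicity of 0.69 at the transition state.

That leaves the two reacting bonds themselves, which stand at a C10-C8 bond order of 0.35 at the transition state and an O2-C4 bond order of 0.26. C10-C8 has covered 38% of the way to its product bond order, and O2-C4 has covered 72% of the way to its product bond order. Bond breaking thus runs ahead of bond making, whereas the forecaster had judged the two to be roughly equally advanced. On average the two forming and breaking bonds stand at 55% of their change in bond order. The blind forecast that the transition state would be central holds: the transition state is central.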